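Start with the bonds that have to be made and broken in `COC(=O)[C:6]1=[C:3](C(=O)OC)[CH2:8][C:1](=[O:7])[CH2:5]1>>COC(=O)[C:6]([C:3](C(=O)OC)=[CH2:8])=[CH2:5].[C-:1]#[O+:7]`: C8-C1 and C5-C1 break, and every other change is a change of bond order between atoms that are already bonded. The step drawn here, read from left to right, is a cheletropic loss of carbon monoxide from a cyclic ketone to a diene.

Now take the molecule on the left, `COC(=O)[C:6]1=[C:3](C(=O)OC)[CH2:8][C:1](=[O:7])[CH2:5]1`, and walk round its ring with me. How many atoms does it hold? Five: C1, C5, C6, C3 and C8, all of them carbon. C1 is the carbonyl carbon, doubly bonded to O7, and it sits between the two methylene carbons C5 and C8, each of which carries two hydrogens. C5 is bonded to C6, C8 is bonded to C3, and C6 and C3 are joined to each other by the ring's one carbon-carbon double bond. What sits on those two carbons? Each bears a methyl ester group, attached through the ester's carbonyl carbon.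

What happens to C1, then? You see it give up both of its ring bonds: C8-C1 breaks and C5-C1 breaks, so C1 leaves with O7 as a separate molecule and the ring is gone. C1-O7 rises to a triple bond, and as drawn, that molecule carries a formal negative charge on C1 and a formal positive charge on O7. And the four carbons that stay? C8-C3 rises to a double bond, C6-C5 rises to a double bond, and C3-C6 drops to a single bond. The open chain `[CH2:8]=[C:3]([C:6](=[CH2:5])C(=O)OC)C(=O)OC` now has a methylene end at C8 and another at C5.

Barriers from the reactant at its lowest located minimum, in electronic energy, in the gas phase, on geometries optimised at B3LYP-D3(BJ)/def2-SVP. From B3LYP-D3(BJ)/def2-SVP to B3LYP-D3(BJ)/def2-TZVP this step's barrier goes from 52.9 kcal/mol to 49.7 kcal/mol: by -3.2 kcal/mol. The class's own record, 378 steps computed alike: a median move of -3.5 kcal/mol, eight of ten from -4.0 kcal/mol to -2.7 kcal/mol: this step lies inside that span. What to allow for on a next step of this class computed alike: 0.8 kcal/mol around the barrier at B3LYP-D3(BJ)/def2-SVP with the class's median added, as in eight of ten or more of these steps. For this step too the sum came within the allowance: 49.4 kcal/mol, 0.3 kcal/mol from its barrier at B3LYP-D3(BJ)/def2-TZVP.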